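`[NH:3]([C:7]([C@@H:5](c1ccc(cc1)OS(=O)(C(F)(F)F)=O)C)=[O:2])[c:6]1[n:4]c(C(F)(F)F)co1`

The bond C7-N3 is the part that moves in `[NH:3]([C:7]([C@@H:5](c1ccc(cc1)OS(=O)(C(F)(F)F)=O)C)=[O:2])[c:6]1[n:4]c(C(F)(F)F)co1`. What happens here is a turn around the bond from carbon to nitrogen in an N-aryl amide. The carbonyl end of this bond carries O2 and C5; C5 is a stereocentre bearing a methyl group, a hydrogen and a benzene ring, and that ring holds a trifluoromethanesulfonate ester opposite its point of attachment. The nitrogen end carries H3 and C6, and C6 belongs to an oxazole ring, flanked by the ring oxygen and the ring nitrogen N4, with a trifluoromethyl group on the carbon next to N4. The origin of the energies and coordinates is OrbMol v2, a neural network potential. The drawing leaves several matters open. Which atoms at nitrogen change sides as the bond turns? How far do the bonds around C7 stretch or contract on the way? Does N3 keep its three neighbours in one plane at the top? Does the oxazole ring stay still relative to the nitrogen? How much energy does the passage cost, and how do the two minima compare? H3 and C6 trade places: H3 is on the side of O2 at the outset, C6 at the finish. Two dihedral angles about C7-N3 follow the motion, each measured from O2. At the top the dihedral angle O2-C7-N3-H3 comes to 77°; it is about 10° at the outset and about -175° at the finish. The dihedral angle O2-C7-N3-C6 is about 175° at the outset, -60° at the top and about 0° at the finish. At the top H3 and C6 straddle the carbonyl plane and lean toward O2. At the top C7-N3 measures 1.46 Å; it is 1.39 Å at the outset and 1.39 Å at the finish. C7-O2 goes from 1.21 Å through 1.19 Å at the top to 1.21 Å, and C7-C5 runs from 1.52 Å at the outset to 1.51 Å at the top and to 1.52 Å at the finish. At the outset the angle sum at N3 is 359°, at the top about 345°, at the finish 360°. Just one of the two paths over the top was computed. N3-C6 turns as well on the way: the departure from flat about N3-C6 goes from about 60° through about 35° at the top to about 10°. Counting starts at the starting form, in gas-phase electronic energy. The turn costs a 15.7 kcal/mol barrier. One starting conformer stands behind the barrier. The second minimum sits 4.5 kcal/mol above the first, which leaves 11.2 kcal/mol for the reverse step. OrbMol v2 imitates ωB97M-V/def2-TZVPD.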